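`C[n:6]1cc[cH:5][cH:2]1`

Notes to self on the hydrogen shift in the pyrrole ring. The bonds first: C5-H5 breaks and C2-H5 forms, and nothing else is made or broken outright. The whole step is `C[n:6]1cc[cH:5][cH:2]1>>C[N:6]1[CH+]C=[C-:5][CH2:2]1`.

Reading the structures. The reactant `C[n:6]1cc[cH:5][cH:2]1` is a five-membered ring with a methyl group on N6. C2 is the ring carbon next to N6, and C5 is its neighbour on the other side. H5 starts on C5 and ends on C2, the adjacent atom. In the product `C[N:6]1[CH+]C=[C-:5][CH2:2]1` C2 carries two hydrogens, C5 carries none and is drawn with a negative formal charge, and the carbon on the other side of N6 is drawn with a positive one. At the saddle point C2, C5 and H5 form a three-membered ring of reacting atoms, while N6 sits outside that ring.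

The geometries were all optimised at B3LYP-D3(BJ)/def2-SVP: the saddle point and the minima on both sides of it. Every other level is a single point on those geometries.

Questions to keep open while going through the numbers. How high is the barrier for moving H5 from one carbon to its neighbour? How much energy does the charge-separated product cost relative to the reactant? How far does the barrier differ from level to level?

Convention before any energy: what follows is electronic energy at B3LYP-D3(BJ)/def2-SVP in the gas phase wherever nothing else is named, with each barrier counted from the minimum at the reactant end of the path.

Starting with the geometry's own level, the calculation finds a 76.7 kcal/mol barrier in electronic energy above the minimum at the reactant end of the path at B3LYP-D3(BJ)/def2-SVP in the gas phase. The product end of the path comes with a reaction energy of 66.2 kcal/mol in electronic energy between the minima at the two ends of the path at B3LYP-D3(BJ)/def2-SVP in the gas phase.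

Next, the same functional and basis set with the dispersion term taken away, which yields a 76.6 kcal/mol barrier in electronic energy above the minimum at the reactant end of the path at B3LYP/def2-SVP//B3LYP-D3(BJ)/def2-SVP in the gas phase. As for the term itself, at B3LYP-D3(BJ)/def2-SVP, in electronic energy, the D3(BJ) dispersion term moves the barrier, counted from the minimum at the reactant end of the path, by 0.1 kcal/mol, which counts as about the same. The reaction energy here is a reaction energy of 66.2 kcal/mol in electronic energy between the minima at the two ends of the path at B3LYP/def2-SVP//B3LYP-D3(BJ)/def2-SVP in the gas phase.

Then the two levels with the other basis set. One of them gives a 75.7 kcal/mol barrier in electronic energy above the minimum at the reactant end of the path at M06-2X/def2-TZVP//B3LYP-D3(BJ)/def2-SVP in the gas phase, along with a reaction energy of 66.6 kcal/mol in electronic energy between the minima at the two ends of the path at M06-2X/def2-TZVP//B3LYP-D3(BJ)/def2-SVP in the gas phase.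

The remaining level returns a 73.6 kcal/mol barrier in electronic energy above the minimum at the reactant end of the path at ωB97M-V/def2-TZVP//B3LYP-D3(BJ)/def2-SVP in the gas phase, and for the two ends of the path a reaction energy of 63.7 kcal/mol in electronic energy between the minima at the two ends of the path at ωB97M-V/def2-TZVP//B3LYP-D3(BJ)/def2-SVP in the gas phase. Against the geometry's own level, in electronic energy in the gas phase, the change from B3LYP-D3(BJ)/def2-SVP to ωB97M-V/def2-TZVP//B3LYP-D3(BJ)/def2-SVP lowers the barrier, counted from the minimum at the reactant end of the path, by 3.1 kcal/mol.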